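`N#C/[CH:4]=[CH:8]/[CH:2]=[CH2:6].O=C(C(F)(F)F)[CH:7]=[CH2:5]`

How high is the barrier for this step, and how far does that number differ from one level of theory to the next?

Let us begin with the bonds. C6-C7 forms and C4-C5 forms, and these are the two new bonds, each joining `[CH2:6]=[CH:2]/[CH:8]=[CH:4]/C#N` to `[CH2:5]=[CH:7]C(=O)C(F)(F)F`. C6-C2, C8-C4 and C7-C5 each drop to a single bond, and C2-C8 rises to a double bond. C4 carries the cyano group, and C7 carries the carbonyl group with its trifluoromethyl group. The product `N#C[C@H:4]1[CH:8]=[CH:2][CH2:6][C@H:7](C(=O)C(F)(F)F)[CH2:5]1` has a six-membered ring made of C4, C8, C2, C6, C7 and C5.

As drawn, from left to right, this step is a Diels-Alder reaction.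

At the saddle point the reacting atoms form a ring of six atoms, and the shape is exo, with the carbonyl group on C7 s-cis to the C7-C5 double bond. The saddle point and the minima on both sides were optimised at B3LYP-D3(BJ)/def2-SVP, and every other level is a single point on those geometries. That leaves two open questions. What does each of the other levels do to the barrier? And what height does each level then give?

One convention comes first. Unless something else is named, an energy here is an electronic energy at B3LYP-D3(BJ)/def2-SVP in the gas phase, and a barrier is counted from the separated molecules.

There are four other levels to visit, and we take them one at a time, beginning with the shifts. In electronic energy in the gas phase, the change from B3LYP-D3(BJ)/def2-SVP to B3LYP/6-31G(d)//B3LYP-D3(BJ)/def2-SVP raises the barrier, counted from the separated molecules, by 9.4 kcal/mol.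

The next level keeps the basis set of the geometry's own level and changes the functional. In electronic energy in the gas phase, the change from B3LYP-D3(BJ)/def2-SVP to ωB97X-D/def2-SVP//B3LYP-D3(BJ)/def2-SVP raises the barrier, counted from the separated molecules, by 4.0 kcal/mol.

The remaining two levels each carry another functional and another basis set. In electronic energy in the gas phase, the change from B3LYP-D3(BJ)/def2-SVP to M06-2X/6-311+G(d,p)//B3LYP-D3(BJ)/def2-SVP raises the barrier, counted from the separated molecules, by 3.7 kcal/mol. For the last of the four, in electronic energy in the gas phase, the change from B3LYP-D3(BJ)/def2-SVP to ωB97M-V/def2-TZVP//B3LYP-D3(BJ)/def2-SVP raises the barrier, counted from the separated molecules, by 6.5 kcal/mol.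

Now for the heights themselves, in the same order, starting from the level of the geometry. On the way to the saddle point, the two molecules meet a 10.0 kcal/mol barrier in electronic energy above the separated molecules at B3LYP-D3(BJ)/def2-SVP in the gas phase. The next entry is a 19.4 kcal/mol barrier in electronic energy above the separated molecules at B3LYP/6-31G(d)//B3LYP-D3(BJ)/def2-SVP in the gas phase. Then comes a 14.0 kcal/mol barrier in electronic energy above the separated molecules at ωB97X-D/def2-SVP//B3LYP-D3(BJ)/def2-SVP in the gas phase. After that stands a 13.6 kcal/mol barrier in electronic energy above the separated molecules at M06-2X/6-311+G(d,p)//B3LYP-D3(BJ)/def2-SVP in the gas phase. The same saddle point closes the series with a 16.5 kcal/mol barrier in electronic energy above the separated molecules at ωB97M-V/def2-TZVP//B3LYP-D3(BJ)/def2-SVP in the gas phase.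

What about the two ends of the step, the separate molecules and the product, in the same order of levels? Going from the two molecules to the ring, the calculation has a -41.0 kcal/mol reaction energy in electronic energy between the separate, relaxed molecules of the two sides at B3LYP-D3(BJ)/def2-SVP in the gas phase. Next comes a -31.8 kcal/mol reaction energy in electronic energy between the separate, relaxed molecules of the two sides at B3LYP/6-31G(d)//B3LYP-D3(BJ)/def2-SVP in the gas phase. Then there is a -49.8 kcal/mol reaction energy in electronic energy between the separate, relaxed molecules of the two sides at ωB97X-D/def2-SVP//B3LYP-D3(BJ)/def2-SVP in the gas phase. After that stands a -44.1 kcal/mol reaction energy in electronic energy between the separate, relaxed molecules of the two sides at M06-2X/6-311+G(d,p)//B3LYP-D3(BJ)/def2-SVP in the gas phase. The series closes with a -43.7 kcal/mol reaction energy in electronic energy between the separate, relaxed molecules of the two sides at ωB97M-V/def2-TZVP//B3LYP-D3(BJ)/def2-SVP in the gas phase.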